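`[cH:4]1[cH:8][cH:7][n:2][n:5][cH:1]1.C/[CH:9]=[CH:3]/C=O>>C[C@H:9]1[C@@H:7]2[CH:8]=[CH:4][C@@H:1]([N:5]=[N:2]2)[C@@H:3]1C=O`

`[cH:4]1[cH:8][cH:7][n:2][n:5][cH:1]1.C/[CH:9]=[CH:3]/C>>C[C@H:9]1[C@@H:7]2[CH:8]=[CH:4][C@@H:1]([N:5]=[N:2]2)[C@@H:3]1C`

Taken from left to right as drawn, each of the two reactions is a Diels-Alder reaction of an azine with an alkene or allene.

One group separates the two reactions: C3 of the alkene carries a formyl group in the formyl member and a methyl group in the methyl member. On the left-hand side of each reaction stand two molecules: a six-membered ring of four carbons and two neighbouring nitrogens, the same ring in both members, and an open-chain alkene with its double bond C9-C3. On the right-hand side stands one molecule, a bicyclic adduct. C7 and C1, the ring carbons bonded to the nitrogens, are its two bridgeheads, and three bridges link them: N2-N5, C4-C8 and C9-C3. Two bonds form in each reaction, C7-C9 and C1-C3. No pair of atoms bonded on the left-hand side is parted on the right-hand side. C9-C3 drops to a single bond. In the old ring, C7-N2, N5-C1, C8-C7 and C4-C1 each drop to a single bond, while N2-N5 rises to a double bond and C4-C8 rises to a double bond. The changed group sits directly on an atom whose bonds change. On the left-hand side it hangs on the alkene carbon C3; on the right-hand side it hangs on that same C3, a ring carbon bonded to C1 and C9.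

Either member's reaction energy is a difference between the separate, relaxed molecules of the two sides: right-hand side less left-hand side; reactants and products keep the structures optimised at B3LYP-D3(BJ)/def2-SVP, where their harmonic frequencies are computed as well; lower means further towards the negative; at 1.0 kcal/mol or less apart, two reaction energies are too close to call; the four reaction energies are computed at B3LYP-D3(BJ)/def2-SVP for the gas phase; free energy is meant at 298.15 K, with each molecule as an ideal gas at 1 atm; two molecules end as one in both reactions: translation and rotation are given up for vibration, a loss of entropy that the free energy counts and the electronic energy does not.

In electronic energy, -3.6 kcal/mol is computed as the reaction energy of the formyl member, -7.6 kcal/mol as that of the methyl member; the two differ by 4.0 kcal/mol, with the methyl member the lower.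

In free energy the formyl member shows a reaction energy of 13.4 kcal/mol, the methyl member one of 9.9 kcal/mol: the methyl member is lower in reaction energy by 3.5 kcal/mol.

On paper, the methyl member's reaction forwards and the formyl member's backwards add up to an exchange, whose energy is the methyl member's reaction energy less the formyl member's.

On going from electronic energy to free energy the reaction energy of the formyl member shifts by +17.0 kcal/mol, the one of the methyl member by +17.5 kcal/mol; with its sign, the difference is -4.0 kcal/mol before and -3.5 kcal/mol after the change, 0.5 kcal/mol apart.

From 277 reactions of this class 319 pairs were formed and counted: by size, reaction energies shift by 18.9 kcal/mol in the median and differences change by 0.6 kcal/mol; eight in ten differences change by no more than 1.1 kcal/mol; ranking is possible in electronic energy for 233 pairs: in free energy the ranking comes out the same in 213, opposite in none, too close to call in 20; the pairs counted for the class include this pair.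

On a further pair from this class, take the difference as it stands in electronic energy and use that value in free energy: eight pairs out of ten stay within 1.1 kcal/mol; the ranking is kept in 213 of 233 ranked pairs; single reaction energies are shifted at least twice as much, 18.9 kcal/mol against 0.6 kcal/mol in the median; agreement between the two settings is counted; the accuracy of the harmonic treatment is a separate matter.

Held against that rule, this pair's difference changes by 0.5 kcal/mol, within the rule's 1.1 kcal/mol; the methyl member stays the lower member, in electronic energy and in free energy.

How often such an estimate holds was counted on some computed cases of the class; for further cases it may hold less often.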